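`c1(/C=C2/C(=O)N(/C(=N/CC)S2)CC)c[c:8]([n:7]([c:9]1[CH3:6])-[c:1]1[n:2]ccc[c:3]1[F:5])[CH3:4]`

Begin with the groups that guard the moving bond, N7-C1, in this molecule: `c1(/C=C2/C(=O)N(/C(=N/CC)S2)CC)c[c:8]([n:7]([c:9]1[CH3:6])-[c:1]1[n:2]ccc[c:3]1[F:5])[CH3:4]`

Around N7-C1, C3 bears a fluorine, N2 is bare, C8 bears a methyl group and C9 bears a methyl group. You can read the rest off the drawing: N7-C1 joins the nitrogen of a five-membered pyrrole ring to a carbon of a six-membered pyridine ring, and a side chain ending in a five-membered ring of sulfur, nitrogen and carbon hangs on the far side of the pyrrole. What kind of motion is this? No bond forms or breaks: this is a turn about the bond that joins two aromatic rings, through the plane. Which atoms meet on the way through? In the flat form C8 lines up with N2, and C9 with C3. A neural network potential named OrbMol v2 yielded the structures and energies. You will hear the forecast first, and the calculation after it.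

Seeing only the drawing, the forecaster counted the flanking substituents and the lone pair on N2 and judged that the rings began well twisted. The forecaster doubted that they stood exactly square to each other, reasoning that the lone pair was small and mildly attracted methyl hydrogens, and that some residual overlap between the rings pulled them slightly away from that angle. In the flat form, the forecaster thought, the methyl group on C8 pressed against N2 at modest cost, while the methyl group on C9 had to pass the fluorine, the main clash even though fluorine is small. The forecaster noted that a five-membered ring splays its substituents outward, which eased both contacts, and that the angles at C1 and N7 could open while the methyl groups bent away. Regained conjugation between the electron-rich pyrrole and the electron-poor pyridine seemed to repay a little, and the distant side chain seemed to matter hardly at all sterically. All told, the forecaster settled on a moderate barrier, with the passage of methyl past fluorine setting its height.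

What did the calculation find? How far do the rings turn? The twist of one ring against the other moves from about 60° through 1° at the transition state to about 60°. The guess for the twist at the start, 75°, lay about 15° too wide. The dihedral angle C8-N7-C1-C3 is 180° at the transition state. Does the bond itself respond? N7-C1 is 1.41 Å in the form it leaves, 1.43 Å at the transition state and 1.41 Å in the form it reaches. And the exocyclic angle at C1? The angle N7-C1-C3 passes from 121° through 129° at the saddle to 121°. Which contacts are the tight ones? On the edge where C8 faces N2, the closest contact at the saddle point is H4···N2 at 2.50 Å. At the transition state, where C9 meets C3, H6···F5 is down to 2.25 Å. The potential was built to copy ωB97M-V/def2-TZVPD. Now turn to the energies.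

Barriers start from the starting minimum, in gas-phase electronic energy. End minus start is 0.0 kcal/mol, too little to call one the lower. What does the passage cost? The molecule crosses a 15.0 kcal/mol barrier. The path began from one starting conformer. On the barrier the forecaster named 12.0 kcal/mol, which is 3.0 kcal/mol too low. A second flat form, C8 beside C3, was left out.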